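`[Pd+:1](<-[P:6](C)(C(C)(C)C)C(C)(C)C)([c:8]1c(/C=C2\c3cc(ccc3NC2=[O:3])OC)c2cc(N(C)C)ccc2[nH]1)<-[OH:4][B-:2]([c:7]1cccs1)(O)[OH:5]`

We begin with the two aryl groups: an indolyl ring holds Pd1 through C8, and a thienyl ring sits on B2 through C7. Here is the step on our board: `[Pd+:1](<-[P:6](C)(C(C)(C)C)C(C)(C)C)([c:8]1c(/C=C2\c3cc(ccc3NC2=[O:3])OC)c2cc(N(C)C)ccc2[nH]1)<-[OH:4][B-:2]([c:7]1cccs1)(O)[OH:5]>>[Pd:1](<-[P:6](C(C)(C)C)(C(C)(C)C)C)([c:7]1sccc1)(<-[OH:4][B:2]([OH:5])O)[c:8]1[nH]c2c(cc(cc2)N(C)C)c1/C=C1\c2c(ccc(c2)OC)NC1=[O:3]`. The step is the transmetalation of an aryl boronate to palladium. On the indole we also read a dimethylamino group, and its other ring carbon carries an alkene that runs to a methoxy-bearing lactam with the carbonyl oxygen O3. The phosphine is di-tert-butylmethylphosphine, bound through P6. The neural network potential OrbMol v2 gave both energies and geometries. O4 gives both electrons to Pd1, and B2 carries C7 and three oxygens, O4 among them. C7 already touches Pd1 at the start, though the drawing shows no bond between the two. Pd1-C7 forms and C7-B2 breaks.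

The forecaster saw a cationic palladium centre with a strongly donating phosphine and the indolyl carbon, holding the anionic boronate through its bridging oxygen, and judged the approach work already done in a preorganised closed ring of palladium, oxygen, boron and carbon. Four-coordinate anionic boron made its carbon bond electron-rich and weak, the electron-rich thienyl ring looked like a good migrating group, and the electrophilic metal promised relief of the charge separation in the zwitterion-like start, all pointing to a small barrier. Against this the forecaster weighed the strong donor opposite the site, which weakened the forming bond somewhat, and the tert-butyl groups crowding it. For the product the forecaster pictured a true sigma bond from palladium to thienyl and neutral trigonal boric acid, held weakly through an oxygen that was a poor donor opposite a strong sigma donor, a contact that loosened and gave back part of the gain while the net change stayed clearly downhill. That exothermic step pointed to an early-to-middle saddle point, with the bond from C7 to Pd1 well advanced and the C7-B2 bond only moderately stretched.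

Now we put the calculation beside that reasoning. The potential was trained to match ωB97M-V/def2-TZVPD. We start with the energies. Counting starts at the starting form, with gas-phase electronic energy. We read a climb of 9.7 kcal/mol to the saddle point. One initial conformer underlies the barrier. The guess for the barrier, 7.0 kcal/mol, turned out 2.7 kcal/mol too low. Counted from the start, the final form is 5.7 kcal/mol lower, and we write down 15.4 kcal/mol for the reverse step. The forecast of -14.0 kcal/mol for the end minus the start came out 8.3 kcal/mol too low.

We turn to the two bonds in play, with the forecast beside each. Pd1-C7 runs from 2.33 Å through 2.14 Å at the top of the barrier to 2.03 Å. The guess of 2.20 Å for the forming bond at the transition state lay 0.06 Å too long. In the starting form C7-B2 is 1.65 Å, at the top of the barrier 2.00 Å. The forecast of 1.85 Å for the breaking bond at the transition state lay 0.15 Å too short.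

Next we walk around the metal. Around Pd1, C7 faces P6 and O4 faces C8 at the top of the barrier, and at the top of the barrier the angle P6-Pd1-C7 is 178°, in the final form 169°. The angle Pd1-C7-B2 goes from 86° in the starting form to 78° at the top of the barrier. In the starting form Pd1-O4 is 2.13 Å, at the top of the barrier 2.16 Å, and Pd1-P6 moves from 2.28 Å through 2.32 Å at the top of the barrier to 2.40 Å. We follow the departing boron group with its oxygens. The total of the angles between the oxygens at B2 moves from 331° through 343° at the top of the barrier to 360°. H5 sits on a hydroxyl group of that boron, and O3 is the lactam carbonyl oxygen on the far side of the indole. The distance H5···O3 is 6.0 Å in the starting form, 5.4 Å at the top of the barrier and 1.8 Å in the final form. Only this step of the coupling was computed, starting from the bound boronate.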